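Start with the ring, `C[Si](C)(C)[c:7]1[cH:5][cH:3]oc(=O)[cH:2]1`: C3 sits next to the ring oxygen, C2 sits next to the carbonyl carbon, and the trimethylsilyl group sits on C7, the neighbour of C2. Now the other partner, `FC(F)[C:1]#[CH:6]`: you find the difluoromethyl group on C1, while C6 is the terminal carbon and carries a hydrogen. The two of them give `C[Si](C)(C)[C:7]1=[CH:5][C@H:3]2OC(=O)[C@@H:2]1[CH:6]=[C:1]2C(F)F`. Compare the drawings and you can see what has to happen: two bonds form, C2-C6 and C3-C1. C6 and C1 start with a triple bond and end with a double bond, and C7 and C5 end with a double bond as well. The ring oxygen and the carbonyl carbon now form a bridge between C3 and C2. The step drawn here, read from left to right, is a Diels-Alder reaction of a 2-pyrone with an alkyne.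

What would you expect from these drawings alone? The forecaster reasoned that no intermediate could sit between the complex and the product. The ring would have to close in a single pass, and the path should run in one stage. The forecaster expected C2-C6 to form slightly before C3-C1 because C6 was the terminal carbon. C3-C1 should lag a little at the substituted carbon C1. The forecaster reasoned that alkynes were sluggish partners and that the ring would have to give up part of its stabilization. The forecaster thought the difluoromethyl group would lower the barrier. The forecaster judged that two strong new bonds would offset that loss and that the transition state should sit central on the path.

Now to the calculation. What follows is electronic energy at B3LYP-D3(BJ)/def2-SVP in the gas phase wherever nothing else is named, with each barrier counted from the complex of the two partners. The charges are IAO charges and the bond orders are of Wiberg's kind, in the IAO basis.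

Where does the transition state lie? The transition state comes at 41% of the stretch of the path in which the bonds change. Keep your eye on C2-C6 and C3-C1. 41% into the stretch of the path in which the bonds change, the electronic energy at B3LYP-D3(BJ)/def2-SVP in the gas phase stands at 22.4 kcal/mol above the complex of the two partners; C2-C6 is 2.24 Å long (bond order 0.33), C3-C1 is 2.24 Å long (0.30). The blind forecast that the transition state would be central does not hold: judged by how far the bond changes have come at the transition state, 32% on average (under 40% early, over 60% late), the transition state is early; the per cent of the stretch says where it lies on the way, which is another measure.

How high is the climb? The calculation gives a barrier in electronic energy above the complex of the two partners at ωB97M-V/def2-TZVP//B3LYP-D3(BJ)/def2-SVP in the gas phase that comes to 24.8 kcal/mol. Beside it stands a barrier in electronic energy above the complex of the two partners at B3LYP-D3(BJ)/def2-SVP in the gas phase that comes to 22.4 kcal/mol. The blind forecast of 24.0 kcal/mol for the barrier in electronic energy above the complex of the two partners at B3LYP-D3(BJ)/def2-SVP in the gas phase lies 1.6 kcal/mol over the calculated value and counts as a hit.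

Do C2-C6 and C3-C1 change one after the other, or do they change as a pair? The blind forecast that C2-C6 would change before C3-C1 along the path does not hold: along the path C2-C6 and C3-C1 change together. C2-C6 and C3-C1 are about equally far along at the transition state. As for the shape of the path, the blind forecast that the path would run in one stage holds: along the path the bonds change in one stage.

Stay with C2-C6 and C3-C1 once again. 98% into the stretch of the path in which the bonds change, the electronic energy at B3LYP-D3(BJ)/def2-SVP in the gas phase stands at 23.5 kcal/mol below the complex of the two partners; C2-C6 is 1.62 Å long (bond order 0.94), C3-C1 is 1.60 Å long (0.93). At 98% of that stretch the path is not yet at its end: the energy there lies 14.0 kcal/mol above the minimum at the product end of the path. The step closes with a reaction energy of -37.5 kcal/mol in electronic energy between the minima at the two ends of the path at B3LYP-D3(BJ)/def2-SVP in the gas phase.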